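A forecaster working blind had the structures, the bonds that change, the level of theory, the medium and the question asked, and it had no number from the calculation. The reaction as drawn is `O=c1o[cH:3][c:8](F)[cH:2][cH:4]1.c1csc([C:5]#[CH:9])c1>>O=C1O[C@@H:3]2[C:8](F)=[CH:2][C@H:4]1[C:5](c1cccs1)=[CH:9]2`. The step drawn here, read from left to right, is a Diels-Alder reaction of a 2-pyrone with an alkyne. Partner A is `O=c1[cH:4][cH:2][c:8](F)[cH:3]o1`, which bears C2, C3, C4 and C8, and partner B is `[CH:9]#[C:5]c1cccs1`, which bears C5 and C9.

The structures show a six-membered ring in partner A, made up of the ring oxygen, C3, C8, C2, C4 and the carbonyl carbon. C3 stands next to the ring oxygen, C4 stands next to the carbonyl carbon, and C8 bears the fluorine. In partner B, C5 bears the thiophene ring and C9 is the terminal carbon of the triple bond. Two bonds form, C4-C5 and C3-C9. C8-C3 and C4-C2 drop to single bonds, and C2-C8 rises to a double bond. C5-C9 is a double bond in the product. The ester group then forms a bridge between C3 and C4.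

The forecaster mistakenly reasoned that C3 should carry the largest share of the filled-orbital density of the diene; donation from the ring oxygen in fact favours the far terminus, C4. It mistook C4 for the more electron-poor terminus, which in this pyrone is C3. The forecaster also argued that C9 should be the more accessible and more electrophilic end of the alkyne, since the thiophene ring would donate into the triple bond and shield C5, but it had the polarity backwards: such donation makes C9 the more nucleophilic end. It expected C3-C9 to be the more advanced bond at the transition state. C4-C5 was expected to be longer, because the thiophene ring and the neighbouring carbonyl would hinder approach at that end. On the height of the climb, the forecaster reasoned that the pyrone would have to give up its delocalised lactone stabilisation. It thought that an alkyne would be a poorer dienophile than an activated alkene. The thiophene ring was thought to be only a modest activator, and the fluorine on C8 should do little beyond a small inductive pull. Starting from a weakly bound complex should add to the climb. The forecaster pictured both forming bonds as clearly elongated relative to the product. It concluded that the transition state should be central, roughly midway along the path.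

The optimised saddle point has C3-C9 at 1.87 Å at the transition state. The forecast of 2.15 Å for C3-C9 was 0.28 Å too long. At the thiophene end of the alkyne, the same structure has C4-C5 at 3.16 Å. The forecast of 2.45 Å for C4-C5 was 0.71 Å too short. For scale, the path ends with C3-C9 at 1.52 Å at the product end of the path and C4-C5 at 1.54 Å.

For the energies, what follows is electronic energy with zero-point energy at ωB97M-V/def2-TZVP on geometries from B3LYP-D3(BJ)/def2-SVP in the gas phase wherever nothing else is named, with each barrier counted from the complex of the two partners. Bending partner A into its saddle-point shape costs an electronic distortion energy of partner A of 17.3 kcal/mol at B3LYP-D3(BJ)/def2-SVP in the gas phase. Partner B pays an electronic distortion energy of partner B of 9.7 kcal/mol at B3LYP-D3(BJ)/def2-SVP in the gas phase. Against these costs stands an electronic interaction energy of -12.5 kcal/mol between the two distorted partners at the transition state at B3LYP-D3(BJ)/def2-SVP in the gas phase. The calculation also gives a 14.6 kcal/mol barrier in electronic energy above the separated molecules at B3LYP-D3(BJ)/def2-SVP in the gas phase. The barrier of the step comes out as a 31.8 kcal/mol barrier in electronic energy with zero-point energy above the complex of the two partners at ωB97M-V/def2-TZVP//B3LYP-D3(BJ)/def2-SVP in the gas phase. The blind forecast of 28.5 kcal/mol for the barrier in electronic energy with zero-point energy above the complex of the two partners at ωB97M-V/def2-TZVP//B3LYP-D3(BJ)/def2-SVP in the gas phase was 3.3 kcal/mol too low. The step as a whole comes with a -31.9 kcal/mol reaction energy in electronic energy with zero-point energy between the minima at the two ends of the path at ωB97M-V/def2-TZVP//B3LYP-D3(BJ)/def2-SVP in the gas phase.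

The frontier orbitals of the two partners come next: the gap from the HOMO of partner B to the LUMO of partner A at B3LYP-D3(BJ)/def2-SVP, 4.0 eV, is smaller than the gap from the HOMO of partner A to the LUMO of partner B at B3LYP-D3(BJ)/def2-SVP, 5.5 eV. For the electronic picture at the saddle point, by bond order is meant the Wiberg bond order in the IAO basis, by charge the IAO charge, at B3LYP-D3(BJ)/def2-SVP. Partner B has given up 0.09 e of charge at the transition state, and partner A has taken up 0.09 e of charge at the transition state.

What remains is the look of the path. The path runs in two stages through a single transition state, with no minimum between them. The two new bonds stand at a C3-C9 bond order of 0.53 at the transition state and a C4-C5 bond order of 0.11. Around the ring of partner A the computed values are a C2-C8 bond order of 1.37, a C4-C2 bond order of 1.49 and a C8-C3 bond order of 1.22, and the alkyne unit shows a C5-C9 bond order of 2.29. Along the path C3-C9 changes before C4-C5. C3-C9 has covered 53% of the way to its product bond order at the transition state, and C4-C5 has covered 11% of the way to its product bond order. On average the two forming bonds stand at 32% of their change in bond order. The blind forecast that the transition state would be central does not hold: the saddle point is early.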